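Student: Propanal and triazane can react in two ways; what does each channel change, and how high are the two barriers?

Begin with the drawn structures. The aldehyde is `CCC=O`: a carbonyl carbon that bears one hydrogen, a doubly bonded oxygen and an ethyl group. Its partner is `NNN`, a chain of three nitrogens in which the middle nitrogen carries one hydrogen and an amino group on either side.

Channel 1 is `C[CH2:10][CH:9]=O.N[NH:5]N>>C[CH3:10].N[N:5](N)[CH:9]=O`. Here the carbonyl carbon is C9 and the methylene carbon next to it is C10. C9-N5 forms and C10-H5 forms, while N5-H5 breaks and C10-C9 breaks. The products are ethane and a formyl group on the middle nitrogen. The reacting atoms form a ring of four atoms at the transition state.

Channel 2 is `CC[CH:9]=[O:7].N[NH:5][NH2:8]>>CC[CH2:9][OH:7].[H]/[N:8]=[N:5]/N`. The ethyl group stays on C9. C9-H5 forms and O7-H8 forms, while N5-H5 breaks and N8-H8 breaks. In the drawn product the carbonyl has become an alcohol and the two nitrogens N5 and N8 share a double bond. The reacting atoms form a ring of six atoms at the transition state.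

What would one say from the structures alone? The forecaster reasoned that the carbon-carbon single bond to be cut in channel 1 is strong and unpolarised. It reasoned that a four-membered arrangement would force acute angles, and that the nitrogen lone pair could give scant help. The forecaster thought that the ethyl group would do nothing to stabilise the carbon being cut loose. For channel 2 the forecaster argued that the polarity of the carbonyl would suit the two hydrogens delivered to it, and that the six-membered ring would be relaxed in geometry. It reasoned that the bonds from nitrogen to hydrogen would be weaker than the carbon-carbon bond. The forecaster expected that channel 2 would have the lower barrier, and that the gap would be wide.

A word on conventions: barriers are counted from the separate reactants, each as the data set optimised it on its own; unless something else is named they are given in electronic energy, in the gas phase, at B3LYP-D3/TZVP. The energies are the RGD1 data set's own, at B3LYP-D3/TZVP; the set assigned each saddle point to its reaction with a trained classifier and reports no path followed from any of them at a DFT level; bond orders and charges are ours, at B3LYP-D3(BJ)/def2-SVP on the data set's geometries. On which channel: the blind forecast that channel 2 would have the lower barrier holds: the barrier in electronic energy at B3LYP-D3/TZVP in the gas phase (above the separate reactants, each as the data set optimised it on its own) on channel 1, 58.1 kcal/mol, is higher than that on channel 2, 26.0 kcal/mol. As for the size of the difference, the blind forecast of 35.0 kcal/mol for the gap by which channel 2 would lie below the other, both barriers taken in electronic energy at B3LYP-D3/TZVP in the gas phase (above the separate reactants, each as the data set optimised it on its own), came out 2.9 kcal/mol too large.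

Now each saddle point in turn. The optimised transition state has lengths of 1.52 Å for C10-H5 and 1.62 Å for C9-N5 and 1.21 Å for N5-H5 and 2.13 Å for C10-C9 at the transition state of channel 1. To speak of how far bonds have changed we need a definition: bond orders are Wiberg bond orders in the IAO basis, at B3LYP-D3(BJ)/def2-SVP on the data set's geometries. By that count, the four forming and breaking bonds have made 50% of their change in bond order on average at the transition state of channel 1, and the transition state of channel 1 is central. Among the bonds of the four-membered ring, C9-N5 is further along than N5-H5 at the transition state of channel 1, and C10-C9 is further along than C10-H5 at the transition state of channel 1.

The other saddle point shows lengths of 1.29 Å for C9-H5 and 1.54 Å for O7-H8 and 1.42 Å for N5-H5 and 1.09 Å for N8-H8 at the transition state of channel 2. The two hydrogens differ there: at the transition state of channel 2, N5-H5 is further along than N8-H8, while N5-H5 and C9-H5 are about equally far along at the transition state of channel 2. On the oxygen side, at the transition state of channel 2, C9-H5 is further along than O7-H8. In the calculation the transition state of channel 2 is early.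

The verdict on the barriers: channel 2 has the lower barrier of the two channels told here, and the barrier in electronic energy at B3LYP-D3/TZVP in the gas phase (above the separate reactants, each as the data set optimised it on its own) of channel 2 lies 32.1 kcal/mol below that of channel 1.

Set side by side, the mean share of their change in bond order that the four forming and breaking bonds have made at the transition state of channel 2, 40%, is smaller than that at the transition state of channel 1, 50%. On how evenly the bonds change, the synchronicity at the transition state of channel 2, 0.71, is smaller than that at the transition state of channel 1, 0.83. For the two product sides, the reaction energy in electronic energy at B3LYP-D3/TZVP in the gas phase (between the molecules of the two sides, each as the data set optimised it on its own) on channel 1, -11.6 kcal/mol, is lower than that on channel 2, -0.2 kcal/mol.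

One bond breaks in both channels, the one from the middle nitrogen to its hydrogen. How long is it at each transition state?

In this pair the lower barrier in electronic energy at B3LYP-D3/TZVP in the gas phase goes with the longer N5-H5 distance at the transition state.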